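Which bonds have to be made and broken when `COc1ccc(C[S@H+:1][Si-:4](C)C)cc1>>COc1ccc(C[S:1][SiH:4](C)C)cc1` is read from left to right?

The step drawn here, read from left to right, is a shift of a hydrogen from sulfur to silicon in the Lewis adduct of a silylene with a single thiol molecule, the second half of the insertion into the S-H bond, computed in the gas phase.

The bond to make is Si4-H1, and the bond to break is S1-H1. Each side holds the same atoms in the same number. On the left stands the adduct, a neutral molecule overall with two formal charges: plus on S1 and minus on Si4. S1 has three partners there: H1, Si4 and a methylene carbon. That methylene carbon is attached to a six-membered benzene ring, and a methoxy group stands on the ring atom opposite, in the para position. Si4 has three partners as well: S1 and two methyl groups, and the drawing gives it no hydrogen. On the right stands a neutral molecule with no formal charge on any atom. S1 has two partners there, Si4 and the methylene carbon, and it carries no hydrogen. Si4 has four partners on this side: S1, the former H1 and the two methyl groups.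

By reaction energy is meant the difference between the reactant and the product, each at its lowest located minimum; electronic energies in the gas phase are used throughout; one set of geometries, optimised at B3LYP-D3(BJ)/def2-SVP, serves both levels. This step's reaction energy is -52.5 kcal/mol at B3LYP-D3(BJ)/def2-SVP and -55.1 kcal/mol at ωB97M-V/def2-TZVP; that is a shift of -2.6 kcal/mol. Within the class, over 141 counted steps, the same change of level shifts the reaction energy by -1.7 kcal/mol in the median, by -2.5 kcal/mol to -0.9 kcal/mol in eight of ten; this step, one of those counted, lies under that span. As to a further step of the class, its reaction energy at B3LYP-D3(BJ)/def2-SVP less 1.7 kcal/mol stands for the one at ωB97M-V/def2-TZVP; 0.8 kcal/mol is the margin (how far that span reaches from its median); such a margin covers the move from one level to the other and says nothing of the error left at the second. On this step: -52.5 kcal/mol less 1.7 kcal/mol gives -54.2 kcal/mol, where ωB97M-V/def2-TZVP gives -55.1 kcal/mol; the two values lie 0.9 kcal/mol apart, outside the margin; without the median shift the two values lie 2.6 kcal/mol apart.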